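The reactant end of the path holds two separate molecules, `[CH2-:5][N+:6]#[C:9]c1ccc(C#N)cc1` and `[CH2:7]=[N:4]CC#N`. One of them has a benzene ring with a cyano group on one ring carbon and, on the opposite ring carbon, C9. C9 is triply bonded to N6, which bears a positive formal charge, and N6 is joined to C5, a methylene carbon with a negative formal charge. The other molecule has a methylene end, C7, double-bonded to N4, and N4 carries a methylene carbon with a cyano group on it.

The step as drawn joins these two molecules into one: `N#Cc1ccc([C:9]#[N+:6][CH2-:5])cc1.N#CC[N:4]=[CH2:7]>>N#CC[N:4]1[CH2:5][N:6]=[C:9](c2ccc(C#N)cc2)[CH2:7]1`. As drawn, from left to right, this step is a 1,3-dipolar cycloaddition of a nitrile ylide to an imine.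

Read from the drawing, the new ring has five atoms: N4, C5, N6, C9 and C7. The three atoms C9, N6 and C5 bring their two ends to the two atoms C7 and N4, so two bonds form, C9-C7 and C5-N4. C7-N4 drops to a single bond, and C9-N6 drops from a triple to a double bond. The aryl group stays on C9, and the cyanomethyl group stays on N4. The ring closes through the two new bonds, so C9-C7 and C5-N4 are the two to watch along the path.

The drawing leaves open the distances along the path, the place of the transition state, the height of the barrier and the energy between the two ends. Two conventions hold for all that comes: unless something else is named, an energy here is an electronic energy at B3LYP-D3(BJ)/def2-SVP in the gas phase and a barrier is counted from the complex of the two partners. Further, the charges are IAO charges and the bond orders are of Wiberg's kind, in the IAO basis.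

How far apart do C9 and C7, and C5 and N4, stand near the start of the stretch? At 1% of the stretch of the path in which the bonds change, the electronic energy at B3LYP-D3(BJ)/def2-SVP in the gas phase is 3.6 kcal/mol above the complex of the two partners, with C9-C7 at 2.70 Å (bond order 0.07), C5-N4 at 3.14 Å (0.04).

Along the path the bonds change in one stage. Where does the transition state lie? The transition state is reached at 47% of the stretch of the path in which the bonds change. How far have the bond changes come there? Judged by how far the bond changes have come at the transition state, 27% on average (under 40% early, over 60% late), the transition state is early; the per cent of the stretch says where it lies on the way, which is another measure.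

How high is the barrier? The calculation finds a 7.6 kcal/mol barrier in electronic energy above the complex of the two partners at B3LYP-D3(BJ)/def2-SVP in the gas phase, and beside it a 9.8 kcal/mol barrier in electronic energy above the complex of the two partners at ωB97M-V/def2-TZVP//B3LYP-D3(BJ)/def2-SVP in the gas phase.

What distances and bond orders do C9-C7 and C5-N4 show at the midpoint of the stretch? At 50% of the stretch of the path in which the bonds change, the electronic energy at B3LYP-D3(BJ)/def2-SVP in the gas phase is 7.6 kcal/mol above the complex of the two partners, with C9-C7 at 2.15 Å (bond order 0.37), C5-N4 at 2.45 Å (0.24). The point at 50% of that stretch is not the path's end: its energy stands 64.5 kcal/mol above the minimum at the product end of the path. The calculation gives a reaction energy that comes to -56.9 kcal/mol in electronic energy between the minima at the two ends of the path at B3LYP-D3(BJ)/def2-SVP in the gas phase.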